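What could the forecaster see? It had the structures, the bonds that change, the level and the medium. What could it not see? A single number from the calculation. So let us put ourselves in its place and write the step down: `O=[c:1]1[o:8][n:3][c:5](-[c:6]2ccc(-c3cccc(Cl)c3)s2)[o:2]1>>O=[C:1]=[O:8].Clc1cccc(-c2cc[c:6]([N:3]=[C:5]=[O:2])s2)c1`.

As drawn, from left to right, this step is a loss of carbon dioxide from a dioxazolone to an isocyanate (the Lossen type).

Look at the left-hand side. The molecule holds a five-membered ring. Going round it, you meet C1, O8, N3, C5 and O2. C1 carries an oxygen outside the ring, and C5 carries the thiophene through C6. Now look at the right-hand side. C1 and O8 leave as carbon dioxide, and N3 stands between C6 and C5 in the isocyanate. You can read the changes straight off the drawing: C6-C5, N3-O8 and C1-O2 break, and C6-N3 forms.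

What did the forecaster make of this? The forecaster pictured a single fragmentation in which all four bonds change at once, with C6 migrating from C5 to N3 as the nitrogen loses its oxygen. It reasoned that the weak nitrogen-oxygen bond would have to stretch considerably before the migration and the loss of carbon dioxide were well advanced. The forecaster argued that the electron-rich thiophene should stabilise partial positive character on the migrating carbon. It expected this good migrating group to pull the barrier slightly below the usual cost of such a loss. At the transition state, N3-O8 should be the most advanced of the breaking bonds, and C6-C5 should be only moderately elongated. The forecaster concluded that bond breaking should be under way in some coordinates with C6-N3 still long, and that the transition state should stand in the central region of the path.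

So how high is the climb? Energies are given in electronic energy at ωB97M-V/def2-TZVP//B3LYP-D3(BJ)/def2-SVP in the gas phase and a barrier is counted from the reactant at its lowest located minimum, unless something else is named. Take the two ends of the step: the calculation assigns them a -35.6 kcal/mol reaction energy at ωB97M-V/def2-TZVP//B3LYP-D3(BJ)/def2-SVP in the gas phase, in electronic energy, between the separate, relaxed molecules of the two sides. The climb between them comes out as a 44.2 kcal/mol barrier at ωB97M-V/def2-TZVP//B3LYP-D3(BJ)/def2-SVP in the gas phase, in electronic energy, above the reactant at its lowest located minimum. The blind forecast of 28.0 kcal/mol for the barrier in electronic energy above the reactant at its lowest located minimum at ωB97M-V/def2-TZVP//B3LYP-D3(BJ)/def2-SVP in the gas phase came out 16.2 kcal/mol too low.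

Now the geometry. For the bond that C6 must leave, the optimised structures have C6-C5 at 1.44 Å at the reactant end of the path and C6-C5 at 1.50 Å at the transition state. The forecast of 1.75 Å for C6-C5 came out 0.25 Å too long. The nitrogen-oxygen bond starts from N3-O8 at 1.41 Å at the reactant end of the path and stands at N3-O8 at 1.94 Å at the transition state. The forecast of 1.85 Å for N3-O8 came out 0.09 Å too short, which counts as a hit. The remaining ring bond to break starts from C1-O2 at 1.38 Å at the reactant end of the path and stands at C1-O2 at 2.04 Å at the transition state. The forming bond has C6-N3 at 2.11 Å and reaches C6-N3 at 1.37 Å at the product end of the path.

What moves at the saddle point? The calculation finds a single imaginary frequency of 423i cm-1. Look at the nitrogen-oxygen bond: of the stretching of the four forming and breaking bonds in the imaginary mode, N3-O8 makes up 42%. Its partner in the ring is next: of the stretching of the four forming and breaking bonds in the imaginary mode, C1-O2 makes up 38%. The path runs in one stage.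

How far has each bond come? Charges are IAO charges and bond orders are Wiberg bond orders in the IAO basis, at B3LYP-D3(BJ)/def2-SVP. Among the bonds that survive into the products, the saddle point has C5-O2 with a bond order of 1.46 at the transition state and O8-C1 with a bond order of 1.65. And the ring oxygens? One of them carries a charge of -0.21 e on O8 at the reactant end of the path and a charge of -0.32 e on O8 at the transition state. The other carries a charge of -0.30 e on O2 at the reactant end of the path and a charge of -0.46 e on O2 at the transition state. Now the progress of the bonds on the drawing: N3-O8 has covered 65% of the way to its product bond order, and C1-O2 has covered 75% of the way to its product bond order. The forecast that N3-O8 would be the most advanced of the breaking bonds does not hold: C1-O2 is further along. For the migration, C6-N3 has covered 17% of the way to its product bond order, and C6-C5 has covered 18% of the way to its product bond order. On average the four forming and breaking bonds stand at 44% of their change in bond order. The blind forecast that the transition state would be central holds: the transition state is central.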